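`CC(=O)[N-:5]/[N+:6](C)=[N:7]/C.c1ccc([C:3]#[CH:4])nc1`

Five atoms form the ring where the bonds change: N5, N6 and N7 from one molecule, C3 and C4 from the other. Let me fix the partners. The nitrogen chain is `CC(=O)[N-:5]/[N+:6](C)=[N:7]/C`. N5 carries the acetyl group and the formal negative charge. N6 carries a methyl group and the formal positive charge. N7 carries the other methyl group and is double-bonded to N6. The second partner is `c1ccc([C:3]#[CH:4])nc1`. C3 and C4 share a triple bond. C3 carries the pyridine ring, attached at the ring carbon next to the ring nitrogen. C4 carries the hydrogen.

N5 and N7 are the two ends of the chain. C3 and C4 are the two carbons they can reach. That gives two pairings, and I write both down. On path 1, N7-C4 forms and N5-C3 forms: `CC(=O)[N-:5]/[N+:6](C)=[N:7]/C.c1ccc([C:3]#[CH:4])nc1>>CC(=O)[N:5]1[N:6](C)[N:7](C)[CH:4]=[C:3]1c1ccccn1`. On path 2, N7-C3 forms and N5-C4 forms: `CC(=O)[N-:5]/[N+:6](C)=[N:7]/C.c1ccc([C:3]#[CH:4])nc1>>CC(=O)[N:5]1[N:6](C)[N:7](C)[C:3](c2ccccn2)=[CH:4]1`.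

Some changes are shared. On both paths the bond between C3 and C4 drops to a double bond, and N7-N6 drops to a single bond. The acetyl group stays on N5 both times. The products are `CC(=O)[N:5]1[C:3](c2ccccn2)=[CH:4][N:7](C)[N:6]1C` and `CC(=O)[N:5]1[CH:4]=[C:3](c2ccccn2)[N:7](C)[N:6]1C`, each a ring of five atoms as drawn. The difference lies in the pyridine ring. On path 1 it stands on the carbon bonded to N5. On path 2 it stands on the carbon bonded to N7.

The bond orders are of Wiberg's kind, in the IAO basis, at B3LYP-D3(BJ)/def2-SVP. Three questions stand open. How far has each new bond come at the transition state of each path? How high is each barrier? Which path has the lower one, and by how much?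

I start with path 1. Its new bonds are N7-C4 and N5-C3. Which of the two is the shorter at the saddle point? N7-C4 at the transition state of path 1, 1.96 Å, is shorter than N5-C3, 2.42 Å. Now the bond orders. N7-C4 has made 38% of its change in bond order at the transition state of path 1. For the partner bond, N5-C3 has made 19% of its change in bond order.

Now path 2. The pairing is swapped, with N7 on C3 and N5 on C4. Same question for the distances. N7-C3 at the transition state of path 2, 2.31 Å, is longer than N5-C4, 2.03 Å. Again the bond orders. N7-C3 has made 25% of its change in bond order at the transition state of path 2. For the partner bond, N5-C4 has made 35% of its change in bond order.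

Both saddle points are in hand, and I turn to the energies. Energies are given in electronic energy at ωB97M-V/def2-TZVP//B3LYP-D3(BJ)/def2-SVP in the gas phase, unless something else is named, and a barrier is counted from the separated molecules. Setting the two paths side by side in the calculation, going from path 1 to path 2 lowers the barrier in electronic energy above the separated molecules at ωB97M-V/def2-TZVP//B3LYP-D3(BJ)/def2-SVP in the gas phase by 3.8 kcal/mol, from 12.3 kcal/mol to 8.5 kcal/mol. I commit to the verdict: path 2 is favoured over path 1, of the paths computed.

What separates the two saddle points? I take it one question at a time. Where do they stand along their paths? The transition state is early in both paths. How do the two new bonds of path 1 compare in progress? At the transition state of path 1, N5-C3 is less advanced than N7-C4.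

Do the two products differ in energy? The reaction energy in electronic energy between the separate, relaxed molecules of the two sides at ωB97M-V/def2-TZVP//B3LYP-D3(BJ)/def2-SVP in the gas phase on path 1, -67.2 kcal/mol, and that on path 2, -67.7 kcal/mol, are about the same.

The geometries come with barriers of their own, and I read those last. The barrier in electronic energy above the separated molecules at B3LYP-D3(BJ)/def2-SVP in the gas phase on path 2, 2.1 kcal/mol, is lower than that on path 1, 4.2 kcal/mol.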